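`C(F)(F)(c1ccc(c(n1)N1CCCCC1)/[CH:6]=[CH:1]/C(Nc1cc2c(OCCO2)cc1)=O)F.o1[cH:5][cH:7][cH:2][cH:8]1`

C1 of the substrate carries an amide carbonyl and C6 carries a pyridine ring, in the reaction as drawn: `C(F)(F)(c1ccc(c(n1)N1CCCCC1)/[CH:6]=[CH:1]/C(Nc1cc2c(OCCO2)cc1)=O)F.o1[cH:5][cH:7][cH:2][cH:8]1>>C1CCN(CC1)c1nc(C(F)(F)F)ccc1[C@@H:6]1[C@@H:8]2[CH:2]=[CH:7][C@@H:5](O2)[C@H:1]1C(Nc1ccc2OCCOc2c1)=O`

The amide nitrogen bears a benzene ring fused to a six-membered ring with two oxygen atoms. On the pyridine ring, the carbon beside the one bound to C6 carries a piperidine ring through that ring's nitrogen, and this same carbon stands next to the pyridine nitrogen. A trifluoromethyl group sits on the other carbon next to the pyridine nitrogen. In the furan, C8 and C5 flank the oxygen, C8 is bonded to C2, C2 to C7, and C7 to C5. Each of these four carbons bears one hydrogen.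

This is a Diels-Alder reaction.

What has to change between the drawn structures? C6-C8 forms and C1-C5 forms. C1-C6 falls to a single bond, C8-C2 and C7-C5 each drop to a single bond, and C2-C7 becomes double. In the product, C1, C6, C8, C2, C7 and C5 make up one ring, and the furan oxygen bridges C8 and C5. Both energies and geometries were obtained with the neural network potential OrbMol v2. The potential approximates ωB97M-V/def2-TZVPD. Geometries and energies both include a correction from a small network trained on similar steps at the potential's target DFT level.

The new bond at C1 lies beside the amide carbonyl; the new bond at C6 lies beside the pyridine ring. Which of the two is the shorter at the saddle point? C1-C5 in the transition state, 2.05 Å, is shorter than C6-C8, 2.19 Å.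

What do the electrons say about these same bonds? Here, GFN2-xTB provided the Wiberg bond orders and the charges. The saddle point shows a C6-C8 bond order of 0.32 at the saddle and a C1-C5 bond order of 0.40.

And the bonds already present in the reactants? The alkene of the substrate has a C1-C6 bond order of 1.40 in the transition state. Within the furan ring, the same structure has a C8-C2 bond order of 1.34, a C2-C7 bond order of 1.54 and a C7-C5 bond order of 1.30.

Which partner gives electrons? The furan has given up electron density at the transition state, and the substrate has taken up electron density at the transition state.

How high is the step? For the energies, values are gas-phase electronic energy, measured from the partners' complex. The calculation assigns this step a barrier that comes to 29.9 kcal/mol. Only one starting conformer and arrangement of the partners was followed.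

Where does the step end? The product comes out with an energy of reaction of -4.2 kcal/mol, between the two end minima. The carbonyl group on the alkene lies away from the diene (exo), and the other approach is not told here.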